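`CCOC(=O)[C:7]1=[C:4](C)[N:1](C)[C:8](=[O:6])[C:9]1=[O:5]>>CCOC(=O)[C:7](/[C:4](C)=[N:1]/C)=[C:9]=[O:5].[C-:8]#[O+:6]`

`C[C:4]1=[C:7](Br)[C:9](=O)[C:8](=[O:6])[N:1]1C>>C/[C:4]([C:7](Br)=[C:9]=O)=[N:1]\C.[C-:8]#[O+:6]`

Read from left to right, both reactions drawn here are of one class: each is a loss of carbon monoxide from a pyrrole-2,3-dione to an imidoylketene.

One group is changed between the two structures: the ethoxycarbonyl member carries an ester group on C7, and the bromo member carries a bromine atom there. The rest of the two starting molecules is alike. Each is a five-membered ring of N1, C4, C7, C9 and C8. N1 and C4 each carry a methyl group, C7-C4 is the ring's double bond, and C8 and C9 are neighbouring carbonyl carbons, with O6 on C8 and O5 on C9. In both reactions two ring bonds break, N1-C8 and C8-C9, and no new bond forms. C8 leaves with O6 as carbon monoxide, C8-O6 rises to a triple bond, and the ring opens into a chain. N1-C4 rises to a double bond, the imine of the product. C7-C4 drops to a single bond. C9-C7 rises to a double bond, the ketene, with O5 at its end. The changed group stands on C7, which keeps its three neighbours in both reactions. C7 is at neither end of a breaking bond; it sits directly next to C9, one end of the breaking C8-C9 bond. The products of each reaction are carbon monoxide and an open-chain imidoylketene that carries the group on C7.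

Gaps of 1.0 kcal/mol or less are left uncalled; electronic energy and the level B3LYP-D3(BJ)/def2-SVP hold for every barrier here; the geometries come from the gas phase for both media; a barrier means, for both members, the height above the reactant at its lowest located minimum.

The ethoxycarbonyl member's barrier stands at 48.1 kcal/mol and the bromo member's at 50.7 kcal/mol in the gas phase: the ethoxycarbonyl member has the lower one, by 2.6 kcal/mol.

The barriers in a conductor-like polarizable continuum model of toluene are 51.9 kcal/mol for the ethoxycarbonyl member and 54.1 kcal/mol for the bromo member; the gap is 2.2 kcal/mol, and the lower barrier is the ethoxycarbonyl member's.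

With the change of medium the ethoxycarbonyl member's barrier moves by +3.8 kcal/mol and the bromo member's by +3.4 kcal/mol; the bromo member's barrier less the ethoxycarbonyl member's makes a gap of +2.6 kcal/mol before the change and of +2.2 kcal/mol after, a move of 0.4 kcal/mol.

For the 202 pairs counted in this class, which 139 reactions make up, the same change of medium moves a barrier by 2.7 kcal/mol in the median and a pair's gap by 0.4 kcal/mol, sizes without sign; eight of ten gaps move by 0.9 kcal/mol or less; where the gap is called in the gas phase, in 139 pairs, the order holds in the conductor-like model of toluene in 134, turns in none and is too close to call in 5; the count holds this pair too.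

As for a further pair of this class, the gap in the gas phase stands for the gap in the conductor-like model of toluene, give or take 0.9 kcal/mol in eight cases of ten; against a gap's 0.4 kcal/mol, a barrier's own median move is 2.7 kcal/mol: twice as much or more; the 0.9 kcal/mol comes from the spread of the gaps' moves and holds nothing of the error of the continuum model.

This pair's own move of the gap, 0.4 kcal/mol, lies within the 0.9 kcal/mol of eight in ten; and the order stands: the lower barrier is the ethoxycarbonyl member's in the gas phase and in the conductor-like model of toluene.

How often such an estimate holds was counted on some computed cases of the class; for further cases it may hold less often.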